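I start with what is drawn. In `CC(C)/[CH:9]=[S+:6]/[O-:3]`, C9 carries an isopropyl group and one hydrogen. C9 is double-bonded to S6, and S6 carries O3. The formal charges are plus on S6 and minus on O3. The alkyne `O=[N+]([O-])c1cccc([C:8]#[CH:1])c1` has two different ends. C8 carries the meta-nitrophenyl ring, and C1 carries a hydrogen and nothing else.

I need two new bonds, one from C9 and one from O3, both to the alkyne carbons. I see two ways to pair them, and I will call each path by its name. In the substituted carbon at carbon path, C9-C8 forms and O3-C1 forms: `CC(C)/[CH:9]=[S+:6]/[O-:3].O=[N+]([O-])c1cccc([C:8]#[CH:1])c1>>CC(C)[C@@H:9]1[S:6][O:3][CH:1]=[C:8]1c1cccc([N+](=O)[O-])c1`. In the substituted carbon at oxygen path, C9-C1 forms and O3-C8 forms: `CC(C)/[CH:9]=[S+:6]/[O-:3].O=[N+]([O-])c1cccc([C:8]#[CH:1])c1>>CC(C)[C@H:9]1[S:6][O:3][C:8](c2cccc([N+](=O)[O-])c2)=[CH:1]1`. Each pairing closes a five-membered ring of C9, S6, O3 and the two alkyne carbons. In both, C9-S6 drops to a single bond and C1-C8 drops from a triple to a double bond. The products differ in one place. In `CC(C)[C@@H:9]1[S:6][O:3][CH:1]=[C:8]1c1cccc([N+](=O)[O-])c1` the aryl-bearing ring carbon is bonded to C9, and in `CC(C)[C@@H:9]1[CH:1]=[C:8](c2cccc([N+](=O)[O-])c2)[O:3][S:6]1` it is bonded to O3.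

Now to what one would expect from these structures alone. The forecaster reasoned that the nitro group would lower the orbitals of the alkyne and bias the pairing toward O3 joining C1. It judged that a meta nitro group would pass on its pull only weakly, and that this preference would stay small. The forecaster thought that the substituents would then decide. It reasoned that C9 bonding to C8 would place the isopropyl group and the aryl ring on adjacent ring carbons. It reasoned that C9 bonding to C1 would leave the aryl ring on C8 next to the small oxygen O3, and that this arrangement would be the relaxed one. The forecaster expected that the substituted carbon at oxygen path would have the lower barrier.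

Unless something else is named, an energy here is an electronic energy at ωB97M-V/def2-TZVP on geometries from B3LYP-D3(BJ)/def2-SVP in the gas phase, and a barrier is counted from the separated molecules. Now the two barriers. The blind forecast that the substituted carbon at oxygen path would have the lower barrier does not hold: the barrier in electronic energy above the separated molecules at ωB97M-V/def2-TZVP//B3LYP-D3(BJ)/def2-SVP in the gas phase on the substituted carbon at carbon path, 20.6 kcal/mol, and that on the substituted carbon at oxygen path, 20.3 kcal/mol, are about the same.

I want to see what lies behind those two values, so I go to the saddle points. Each transition state is a ring of five reacting atoms. By bond order is meant the Wiberg bond order in the IAO basis, at B3LYP-D3(BJ)/def2-SVP. I take the substituted carbon at carbon path and look at its two new bonds. Its transition state has 2.40 Å for C9-C8 and 1.94 Å for O3-C1 at the transition state of the substituted carbon at carbon path. I check how far they have come: the two forming bonds have made 31% of their change in bond order on average.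

I turn to the substituted carbon at oxygen path and ask the same two things. Its transition state has 2.07 Å for C9-C1 and 2.48 Å for O3-C8 at the transition state of the substituted carbon at oxygen path. At the transition state of the substituted carbon at oxygen path, C9-C1 is further along than O3-C8. On bond order, the two forming bonds have made 29% of their change in bond order on average at the transition state of the substituted carbon at oxygen path.

I set the two barriers side by side and commit to a call. The barrier in electronic energy above the separated molecules at ωB97M-V/def2-TZVP//B3LYP-D3(BJ)/def2-SVP in the gas phase of the substituted carbon at oxygen path and that of the substituted carbon at carbon path lie 0.3 kcal/mol apart, which counts as about the same. I write it down plainly: the substituted carbon at oxygen path and the substituted carbon at carbon path lie too close to name a winner.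

What sets the two transition states apart? I begin with the balance between the two forming bonds. The synchronicity at the transition state of the substituted carbon at oxygen path, 0.58, is smaller than that at the transition state of the substituted carbon at carbon path, 0.84. Where do they stand along the path? The transition state is early in both paths. I move on to the products. The reaction energy in electronic energy between the separate, relaxed molecules of the two sides at ωB97M-V/def2-TZVP//B3LYP-D3(BJ)/def2-SVP in the gas phase on the substituted carbon at carbon path, -53.4 kcal/mol, is higher than that on the substituted carbon at oxygen path, -54.9 kcal/mol. I take one more look at the barriers. The barrier in electronic energy above the separated molecules at B3LYP-D3(BJ)/def2-SVP in the gas phase on the substituted carbon at carbon path, 8.9 kcal/mol, and that on the substituted carbon at oxygen path, 9.1 kcal/mol, are about the same.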